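In `CO[C:2](=O)[C@@:8]1(C)[CH:4]=[CH:7][C:3](C(F)F)=[CH:9]1`, C2-C8 has to break and a new bond from C2 to a ring neighbour of C8 has to form. C2 is the carbonyl carbon of the ester group, and C8 also carries the methyl group. The ring holds five carbon atoms. C8 has two ring neighbours, C9 and C4, and each of them can take up C2. C9 is bonded to C3, the carbon that bears the difluoromethyl group; C4 is bonded to C7, and C7 to C3.

That gives the fork. `CO[C:2](=O)[C@@:8]1(C)[CH:4]=[CH:7][C:3](C(F)F)=[CH:9]1>>CO[C:2](=O)[C@H:9]1[C:8](C)=[CH:4][CH:7]=[C:3]1C(F)F` is the shift towards the group: C2-C9 forms and C2-C8 breaks. On this path C8-C4 rises to a double bond, C3-C7 rises to a double bond, C9-C3 drops to a single bond and C7-C4 drops to a single bond. `CO[C:2](=O)[C@:8]1(C)[CH:4]=[CH:7][C:3](C(F)F)=[CH:9]1>>CO[C:2](=O)[C@H:4]1[C:8](C)=[CH:9][C:3](C(F)F)=[CH:7]1` is the shift to the remote carbon: C2-C4 forms and C2-C8 breaks. Here C8-C9 rises to a double bond, C7-C3 rises to a double bond, C4-C7 drops to a single bond and C3-C9 drops to a single bond. The reactants drawn for the two paths are mirror images, and either enantiomer can take either path.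

Three questions are open. How far have the forming and the breaking bond come at each saddle point? What barrier does each path have? And what sets the two saddle points apart?

Start with the lengths on the path to C9: in the optimised structure, C2-C9 at the transition state of the shift towards the group path, 1.91 Å, and C2-C8, 1.90 Å, are about the same. By bond order is meant the Wiberg bond order in the IAO basis, at B3LYP-D3(BJ)/def2-SVP. On that scale, C2-C9 has covered 43% of the way to its product bond order at the transition state of the shift towards the group path. On the path to C4, C2-C4 at the transition state of the shift to the remote carbon path, 1.90 Å, and C2-C8, 1.90 Å, are about the same, and C2-C4 has covered 44% of the way to its product bond order at the transition state of the shift to the remote carbon path.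

Now the heights. Energies are given in electronic energy at ωB97M-V/def2-TZVP//B3LYP-D3(BJ)/def2-SVP in the gas phase and a barrier is counted from the reactant at its lowest located minimum, unless something else is named. Each path now has its barrier: the barrier in electronic energy above the reactant at its lowest located minimum at ωB97M-V/def2-TZVP//B3LYP-D3(BJ)/def2-SVP in the gas phase on the shift towards the group path, 30.0 kcal/mol, and that on the shift to the remote carbon path, 30.4 kcal/mol, are about the same. Put as a gap, the barrier in electronic energy above the reactant at its lowest located minimum at ωB97M-V/def2-TZVP//B3LYP-D3(BJ)/def2-SVP in the gas phase of the shift to the remote carbon path and that of the shift towards the group path lie 0.4 kcal/mol apart, which counts as about the same. For the verdict, the shift towards the group path and the shift to the remote carbon path lie too close to name a winner.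

What of the saddle points themselves? On their place along the path, the transition state is central in both paths. On the bond that both paths break, the two paths are about the same in the C2-C8 distance and the share of its change in bond order that C2-C8 has made, all at the transition state.

What differs stands in the drawn products. `CO[C:2](=O)[C@H:9]1[C:8](C)=[CH:4][CH:7]=[C:3]1C(F)F` has C2 on C9, next to the carbon that bears the difluoromethyl group, and a double bond from C8 to C4. `CO[C:2](=O)[C@@H:4]1[CH:7]=[C:3](C(F)F)[CH:9]=[C:8]1C` has C2 on C4, and a double bond from C8 to C9. For these two products, the reaction energy in electronic energy between the reactant and the product, each at its lowest located minimum at ωB97M-V/def2-TZVP//B3LYP-D3(BJ)/def2-SVP in the gas phase on the shift towards the group path, -4.3 kcal/mol, and that on the shift to the remote carbon path, -3.6 kcal/mol, are about the same. A second pair of barriers remains: the barrier in electronic energy above the reactant at its lowest located minimum at B3LYP-D3(BJ)/def2-SVP in the gas phase on the shift towards the group path, 27.7 kcal/mol, and that on the shift to the remote carbon path, 28.1 kcal/mol, are about the same.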